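`CC[C:8](C)=[C:2]=O.O=[C:5]=[CH:4]C(F)(F)F`

Which bonds have to be made and broken between C8, C2, C4 and C5 in `CC[C:8](C)=[C:2]=O.O=[C:5]=[CH:4]C(F)(F)F>>CC[C@:8]1(C)[C:2](=O)[C@@H:4](C(F)(F)F)[C:5]1=O`, and what barrier does the calculation give for this step?

As drawn, from left to right, this step is a [2+2] cycloaddition of two ketenes to a cyclobutane-1,3-dione.

Two bonds form: C8-C5 and C2-C4. No bond breaks outright as drawn. C8-C2 drops to a single bond, and C4-C5 drops to a single bond.

The two ketenes differ in what they carry. In one, C8 bears an ethyl group and a methyl group and is joined by a double bond to C2, and C2 holds a double bond to its oxygen. In the other, C4 bears one hydrogen and a trifluoromethyl group and is joined by a double bond to C5, and C5 holds a double bond to its oxygen. C2 and C5 carry no substituent of their own: each is bonded to its oxygen and to one carbon.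

The pairing of the atoms is crosswise. C8-C5 joins the substituted carbon of the ethyl-bearing ketene to the oxygen-bearing carbon of the trifluoromethyl-bearing ketene. C2-C4 joins the oxygen-bearing carbon of the ethyl-bearing ketene to the substituted carbon of the trifluoromethyl-bearing ketene.

The product has a new four-membered ring of C8, C2, C4 and C5, in that order. C2 and C5 stand across the ring from each other as its two ketone carbons, C8 now has four carbon neighbours, and C8 and C4 are both drawn as stereocentres.

Electronic energies in the gas phase, barriers from the separated molecules; both levels on geometries from B3LYP-D3(BJ)/def2-SVP.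

8.7 kcal/mol at B3LYP-D3(BJ)/def2-SVP, 11.8 kcal/mol at ωB97M-V/def2-TZVP: this step's barrier moves by +3.1 kcal/mol between the two.

Among the 99 steps of its class computed alike the median move is +4.6 kcal/mol; between +3.6 kcal/mol and +5.9 kcal/mol lie eight of ten: this step lies under the lower end of that span.

Add the class's median to a barrier at B3LYP-D3(BJ)/def2-SVP: in eight of ten or more of these steps the sum lay within 1.3 kcal/mol of the barrier at ωB97M-V/def2-TZVP; on a next step of the class allow for as much.

On this step itself 8.7 kcal/mol with the median added gives 13.3 kcal/mol, 1.5 kcal/mol from the 11.8 kcal/mol at ωB97M-V/def2-TZVP: outside that allowance; taken as it is, the barrier at B3LYP-D3(BJ)/def2-SVP misses that at ωB97M-V/def2-TZVP by 3.1 kcal/mol; this step is one of the 99 steps counted.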